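Which bonds have to be made and broken in `C[C:7](/[CH:5]=[C:4](/Cl)[CH:3]=[CH2:2])=[C:8]=O>>C[C:7]1=[CH:5][C:4](Cl)=[CH:3][CH2:2][C:8]1=O`, and what barrier does the calculation give for this step? The step drawn here, read from left to right, is a six-electron ring closure of a dienylketene to a cyclohexa-2,4-dienone. The reactant is an open chain of six carbons, running C8, C7, C5, C4, C3, C2. C8 is the ketene carbon, double-bonded to oxygen and to C7. C7 carries a methyl group and C4 a chlorine atom, and C2 is a methylene end. The new bond is C8-C2, and it closes a six-membered ring. C8-C7, C5-C4 and C3-C2 each drops to a single bond, while C7-C5 and C4-C3 each rises to a double bond. In the product C8 is a ring carbonyl carbon, and C2 is a ring methylene between C3 and C8. Gas phase, electronic energies, barriers from the reactant at its lowest located minimum; the geometries come from B3LYP-D3(BJ)/def2-SVP. At B3LYP/def2-SVP this step's barrier is 12.0 kcal/mol, at B3LYP-D3(BJ)/def2-SVP 10.8 kcal/mol: a move by -1.2 kcal/mol. Among the 115 steps of its class computed alike the median move is -2.0 kcal/mol; between -3.6 kcal/mol and -1.0 kcal/mol lie eight of ten: this step lies inside that span. Take the barrier at B3LYP/def2-SVP of a next step computed alike and add the median of its class; the barrier at B3LYP-D3(BJ)/def2-SVP should lie within 1.6 kcal/mol of that: of the steps counted, eight of ten or more bear that out. Taken as it is, this step's barrier at B3LYP/def2-SVP misses the one at B3LYP-D3(BJ)/def2-SVP by 1.2 kcal/mol; the sum with the median, 10.0 kcal/mol, is 0.8 kcal/mol off, within the allowance. The 115 steps counted include this step.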